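Student: What changes in this ring when it gives off dihydrogen, and which atoms take part?

Tutor: Start with the groups at the reacting atoms, as the drawing has them: `CC(=O)[C:9]1=[CH:2][CH2:8]O[CH2:3]1>>CC(=O)[c:9]1[cH:2][cH:8]o[cH:3]1.[H][H]`.

As drawn, from left to right, this step is a loss of dihydrogen from a five-membered ring (a 1,4-elimination across the ring).

The reactant is a ring of five atoms, four carbons and one oxygen, with an acetyl group on the ring carbon C9. C9 bears no hydrogen, and a ring double bond joins it to C2, which bears one hydrogen. The two remaining ring carbons, C8 and C3, are methylene carbons, and the ring oxygen stands between them. C3 is bonded directly to C9, the carbon with the acetyl group. C8 is bonded to C2, and C2 stands between C8 and C9.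

Now take the hydrogens. C8 carries two of them, and H8 is the one that leaves. C3 also carries two, and H3 is the one that leaves. H8-C8 breaks and C3-H3 breaks, while H8-H3 forms, and that new bond makes the second product, a molecule of dihydrogen. Two bonds break and one forms.

Now the ring carbons. C2-C9 drops to a single bond. C8-C2 rises to a double bond, and C9-C3 rises to a double bond. The ring oxygen keeps its two bonds to carbon, and the acetyl group stays on C9 as drawn. The new ring is a furan with two ring double bonds, and C8 and C3 now bear one hydrogen each.

Counted from the reactant at its lowest located minimum; in this class one molecule passes through the saddle point; all at B3LYP-D3(BJ)/def2-SVP in the gas phase, the geometries and harmonic frequencies too.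

Added here is the change in zero-point energy, the energy that a molecule's vibrations keep even at absolute zero.

A correction of -4.5 kcal/mol leads from 50.9 kcal/mol in electronic energy to 46.4 kcal/mol with zero-point energy.

159 reactions counted for the class: a median correction of -4.6 kcal/mol, four in five between -5.1 kcal/mol and -4.5 kcal/mol.

A margin of 0.5 kcal/mol around the electronic barrier less 4.6 kcal/mol took in at least four in five of these reactions: keep it for a further reaction.

Here: 50.9 kcal/mol less 4.6 kcal/mol leaves 46.3 kcal/mol, against 46.4 kcal/mol computed: 0.1 kcal/mol apart, inside the margin.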